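`[H]/[N:9]=[CH:6]/C(=O)O.N/[N:2]=[CH:7]/[NH2:8]`

Student: What does it do to the barrier if the group on C6 is changed from hydroxy(methyl)amino to carboxy?

Start with the drawn structures. One partner stays as it is, `N/[N:2]=[CH:7]/[NH2:8]`. The other is an imine, `[H]/[N:9]=[CH:6]/C(=O)O` in the carboxy member and `[H]/[N:9]=[CH:6]/N(C)O` in the hydroxy(methyl)amino member. The varied group sits directly on C6, an atom that takes up a new bond. In both members C6-N2 forms, N9-H8 forms and N8-H8 breaks, and the reacting atoms make a ring of six atoms at the transition state. The products are `[H]/N=C/N(N)C(N)C(=O)O` and `[H]/N=C/N(N)C(N)N(C)O`.

From the structures alone, a forecaster expected the barrier to depend on how readily C6 would accept the incoming nitrogen. The forecaster reasoned that the carboxy group would pull electron density away from the imine and would steady the negative charge gathering on N9. It reasoned that the lone pair of the amino-type nitrogen would feed into the imine and should blunt C6 as an electrophile. The forecaster expected the carboxy member to have the distinctly lower barrier.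

A word on conventions: the level is ωB97M-V/def2-TZVP//B3LYP-D3(BJ)/def2-SVP in the gas phase and the energies are given in electronic energy, unless something else is named; a barrier is counted from the complex of the two partners. On the order of the two, the blind forecast that the carboxy member would have the lower barrier holds: the barrier in electronic energy above the complex of the two partners at ωB97M-V/def2-TZVP//B3LYP-D3(BJ)/def2-SVP in the gas phase for the hydroxy(methyl)amino member, 21.1 kcal/mol, is higher than that for the carboxy member, 17.3 kcal/mol. In the calculation, the barrier in electronic energy above the complex of the two partners at ωB97M-V/def2-TZVP//B3LYP-D3(BJ)/def2-SVP in the gas phase of the carboxy member lies 3.8 kcal/mol below that of the hydroxy(methyl)amino member. As to the size of the difference, the blind forecast of 7.0 kcal/mol for the gap by which the carboxy member would lie below the other, both barriers taken in electronic energy above the complex of the two partners at ωB97M-V/def2-TZVP//B3LYP-D3(BJ)/def2-SVP in the gas phase, came out 3.2 kcal/mol too large.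

Now look at each transition state. To fix the terms, by bond order is meant the Wiberg bond order in the IAO basis, at B3LYP-D3(BJ)/def2-SVP. The changed group stands on C6. The bond to ask about at once is C6-N2. The carboxy saddle point shows C6-N2 measuring 1.79 Å at the transition state of the carboxy member, and at the transition state of the carboxy member, C6-N2 is further along than N9-H8. The other saddle point shows C6-N2 measuring 1.82 Å at the transition state of the hydroxy(methyl)amino member, and C6-N2 is further along than N9-H8 at the transition state of the hydroxy(methyl)amino member.

Then comes the transfer of H8. On the receiving side, N9-H8 at the transition state of the hydroxy(methyl)amino member, 1.75 Å, is longer than that bond at the transition state of the carboxy member, 1.46 Å. On the giving side, N8-H8 at the transition state of the hydroxy(methyl)amino member, 1.06 Å, is shorter than that bond at the transition state of the carboxy member, 1.17 Å.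

How evenly do the bonds change? The optimised structures say that the synchronicity at the transition state of the hydroxy(methyl)amino member, 0.39, is smaller than that at the transition state of the carboxy member, 0.80. As for the place along the path, the transition state of the carboxy member is central, while the transition state of the hydroxy(methyl)amino member is early. At the end of the step, the reaction energy in electronic energy between the minima at the two ends of the path at ωB97M-V/def2-TZVP//B3LYP-D3(BJ)/def2-SVP in the gas phase for the hydroxy(methyl)amino member, -9.4 kcal/mol, is higher than that for the carboxy member, -16.4 kcal/mol.

And the mean progress of the three bonds, set against the barrier?

In this pair the lower barrier in electronic energy above the complex of the two partners at ωB97M-V/def2-TZVP//B3LYP-D3(BJ)/def2-SVP in the gas phase goes with the larger mean share of their change in bond order that the three forming and breaking bonds have made at the transition state.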